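The bonds to be made and broken are named by the labels of this reaction: `O=C(C(F)(F)F)[C:1]#[N+:8][S-:3].COC(=O)[C:6]#[C:5]C(F)(F)F>>COC(=O)[c:6]1[c:1](C(=O)C(F)(F)F)[n:8][s:3][c:5]1C(F)(F)F`. As drawn, from left to right, this step is a 1,3-dipolar cycloaddition of a nitrile sulfide to an alkyne.

Which bonds change? Two bonds form, C1-C6 and S3-C5. None breaks as drawn. C1-N8 and C6-C5 are each drawn as triple bonds on the left and as ring bonds on the right.

What are the two molecules? The one that supplies the carbon, nitrogen and sulfur is `O=C([C:1]#[N+:8][S-:3])C(F)(F)F`. Its C1 is triply bonded to N8, and N8, with a formal positive charge, is singly bonded to S3, with a formal negative charge. C1 also bears a trifluoroacetyl group, attached through its carbonyl carbon. The other molecule is `COC(=O)[C:6]#[C:5]C(F)(F)F`, in which C6 is triply bonded to C5. C6 bears a methyl ester group, attached through the ester's carbonyl carbon, and C5 bears a trifluoromethyl group. Neither C1, C5 nor C6 carries a hydrogen.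

Which end meets which? The two ends of the alkyne differ, and so do the two ends of the other molecule, so the pairing has to be read off the labels. C1 joins C6, the carbon with the ester group. S3 joins C5, the carbon with the trifluoromethyl group.

What is new in the product? `COC(=O)[c:6]1[c:1](C(=O)C(F)(F)F)[n:8][s:3][c:5]1C(F)(F)F` holds a five-membered ring, an isothiazole, and the formal charges are gone. Each of its three ring carbons bears one substituent: C6, with the ester group, is bonded to both C1 and C5, and S3 now bears C5 beside its nitrogen.

Geometries from B3LYP-D3(BJ)/def2-SVP; on them electronic energies in the gas phase, barriers from the complex of the two partners. The two molecules first bind to a complex that lies 10.0 kcal/mol below them at B3LYP-D3(BJ)/def2-SVP; from the separated molecules the saddle point stands at 0.0 kcal/mol: the barriers here count from the complex, where the climb starts. One caution: in a basis of this size each partner borrows the other's basis functions once the two are close, which lowers the complex and the transition state by a few kcal/mol against the separated molecules (basis-set superposition). -1.6 kcal/mol: by so much this step's barrier moves from B3LYP-D3(BJ)/def2-SVP, 10.0 kcal/mol, to B3LYP-D3(BJ)/def2-TZVP, 8.4 kcal/mol. The class's own record, 363 steps computed alike: a median move of +0.5 kcal/mol, eight of ten from -0.4 kcal/mol to +1.0 kcal/mol: this step lies under the lower end of that span. A small median move, +0.5 kcal/mol: what counts on a next step of this class computed alike is the allowance, 0.9 kcal/mol around the barrier at B3LYP-D3(BJ)/def2-SVP with the median added: it held in eight of ten or more of these steps. For this step the sum did not come within the allowance: 10.5 kcal/mol, 2.1 kcal/mol from its barrier at B3LYP-D3(BJ)/def2-TZVP; with nothing added the two barriers lie 1.6 kcal/mol apart; this step is itself among the 363 steps counted.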